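`CC/[C:7](=[N:2]\C1OCCO1)[N:5](C)[C:8](C)=O`

What does the acetyl shift do when the group on N2 is changed from (methoxycarbonyl)methyl to 1,3-dioxolan-2-yl?

Let us begin with what the drawing tells you, one atom at a time. Here is the reaction for the 1,3-dioxolan-2-yl member: `CC/[C:7](=[N:2]\C1OCCO1)[N:5](C)[C:8](C)=O>>CC/[C:7]([N:2](C1OCCO1)[C:8](C)=O)=[N:5]\C`. In the reactant, the acetyl carbon C8 sits on N5, and N5 also carries a methyl group. C7 carries an ethyl group and joins N5 to N2. N2 bears the 1,3-dioxolan-2-yl group. That group is a five-membered ring with two oxygens on the carbon that carries the link. The other member starts from `CC/[C:7](=[N:2]\CC(=O)OC)[N:5](C)[C:8](C)=O`, where N2 bears a methylene that carries the ester group. In both members C8-N2 forms and C8-N5 breaks. N5-C7 rises to a double bond and C7-N2 drops to a single bond. The one change therefore stands directly on an atom that gains a bond.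

From the structures one would expect the barrier to depend on how the group alters N2 as the attacking nitrogen. The forecaster reasoned that the pull of the ester would reach N2 only through a methylene. It expected the two oxygens of the ring to pull harder on N2 and to leave its lone pair less available for attack on C8. It also reasoned that the slender methylene could turn away from the approaching acetyl group. The forecaster concluded that the (methoxycarbonyl)methyl member would have the lower barrier, and that a definite gap would separate the two.

Now the energies: the level is ωB97M-V/def2-TZVP//B3LYP-D3(BJ)/def2-SVP in the gas phase, the energies are given in electronic energy and a barrier is counted from the reactant at its lowest located minimum, unless something else is named. The blind forecast that the (methoxycarbonyl)methyl member would have the lower barrier does not hold: the barrier in electronic energy above the reactant at its lowest located minimum at ωB97M-V/def2-TZVP//B3LYP-D3(BJ)/def2-SVP in the gas phase for the (methoxycarbonyl)methyl member, 30.7 kcal/mol, is higher than that for the 1,3-dioxolan-2-yl member, 28.8 kcal/mol. As for the size of the gap, the blind forecast of 2.0 kcal/mol for the gap by which the (methoxycarbonyl)methyl member would lie below the other, both barriers taken in electronic energy above the reactant at its lowest located minimum at ωB97M-V/def2-TZVP//B3LYP-D3(BJ)/def2-SVP in the gas phase, came out 3.9 kcal/mol too large. The barrier in electronic energy above the reactant at its lowest located minimum at ωB97M-V/def2-TZVP//B3LYP-D3(BJ)/def2-SVP in the gas phase of the 1,3-dioxolan-2-yl member lies 1.9 kcal/mol below that of the (methoxycarbonyl)methyl member.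

Next, look at each transition state for yourself. Take C8-N2 at the nitrogen that carries the changed group, and then C8-N5. Bond orders are Wiberg bond orders in the IAO basis, at B3LYP-D3(BJ)/def2-SVP. The two members are about the same in the mean share of their change in bond order that the two forming and breaking bonds have made, the share of its change in bond order that C8-N2 has made, the share of its change in bond order that C8-N5 has made and the synchronicity, all at the transition state. For the position along the path, the transition state is central in both members.

Then comes the end of the step, with the acetyl group on N2: the reaction energy in electronic energy between the reactant and the product, each at its lowest located minimum at ωB97M-V/def2-TZVP//B3LYP-D3(BJ)/def2-SVP in the gas phase for the 1,3-dioxolan-2-yl member, 2.0 kcal/mol, is higher than that for the (methoxycarbonyl)methyl member, -1.3 kcal/mol. Finally, the method behind the geometries has its own pair of barriers for you to set beside the first: the barrier in electronic energy above the reactant at its lowest located minimum at B3LYP-D3(BJ)/def2-SVP in the gas phase for the 1,3-dioxolan-2-yl member, 26.9 kcal/mol, is lower than that for the (methoxycarbonyl)methyl member, 29.6 kcal/mol.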